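Look at the two molecules on the board, `C[C@@H:9]1[CH:1]=[C:6](OC(F)(F)F)[O:4]1` and `C[C@H:9]1[CH:1]=[C:6](C[Si](C)(C)C)[O:4]1`. Each is a four-membered ring holding one oxygen and one carbon-carbon double bond. Follow the labels round the ring and you see that O4 joins C6 and C9. C9 carries a methyl group and C1 a single hydrogen. C6 carries the group that varies: trifluoromethoxy in one member, (trimethylsilyl)methyl in the other.

What must happen in the step? You can read it from the products, `C/[CH:9]=[CH:1]/[C:6](=[O:4])OC(F)(F)F` and `C/[CH:9]=[CH:1]/[C:6](=[O:4])C[Si](C)(C)C`. O4-C9 breaks, O4-C6 rises to a double bond, C1-C9 rises to a double bond, and C6-C1 drops to a single bond. The trifluoromethoxy member ends as an ester, the (trimethylsilyl)methyl member as a ketone.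

Where does the change sit, then? It stands directly on C6, an atom of two of those changing bonds. C6 is also bonded to O4, one end of the bond that breaks.

What would you expect from the structures alone? The forecaster reasoned that C6 would take on carbonyl character at the transition state. It expected a group on C6 that shares this character to help the opening. The forecaster thought the trifluoromethoxy oxygen would still donate into the forming carbonyl carbon. It reasoned that the ester should be a much more stabilized product than the ketone, and that its transition state should share in that. The forecaster judged that the help from silicon at C6 would be limited. It expected the trifluoromethoxy member to have the lower barrier, and it guessed a figure for the gap.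

Barriers are counted from the reactant at its lowest located minimum; unless something else is named they are given in electronic energy, in the gas phase, at ωB97M-V/def2-TZVP//B3LYP-D3(BJ)/def2-SVP. The blind forecast that the trifluoromethoxy member would have the lower barrier holds: the barrier in electronic energy above the reactant at its lowest located minimum at ωB97M-V/def2-TZVP//B3LYP-D3(BJ)/def2-SVP in the gas phase for the (trimethylsilyl)methyl member, 25.0 kcal/mol, is higher than that for the trifluoromethoxy member, 20.5 kcal/mol. On the size of the gap, the blind forecast of 3.0 kcal/mol for the gap by which the trifluoromethoxy member would lie below the other, both barriers taken in electronic energy above the reactant at its lowest located minimum at ωB97M-V/def2-TZVP//B3LYP-D3(BJ)/def2-SVP in the gas phase, came out 1.5 kcal/mol too small, which counts as a hit. Read across the pair from one group to the other, the barrier in electronic energy above the reactant at its lowest located minimum at ωB97M-V/def2-TZVP//B3LYP-D3(BJ)/def2-SVP in the gas phase of the trifluoromethoxy member lies 4.5 kcal/mol below that of the (trimethylsilyl)methyl member.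

Now go to the transition states themselves. What do you find there? Bond orders are Wiberg bond orders in the IAO basis and charges are IAO charges, at B3LYP-D3(BJ)/def2-SVP. The transition state is central in both members.

Start with the bond that breaks, O4-C9. The varied group sits one atom away from it, and O4 is the atom that this bond shares with C6. What charge does O4 carry in each member? In the calculation, the charge on O4 at the transition state of the (trimethylsilyl)methyl member, -0.47 e, and that at the transition state of the trifluoromethoxy member, -0.46 e, are about the same. Then look at C9, the other end of that bond: the charge on C9 at the transition state of the trifluoromethoxy member, 0.14 e, is more positive than that at the transition state of the (trimethylsilyl)methyl member, 0.11 e.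

Where does each member end up, once the ring has opened? Here you compare the two products with their own reactants: the reaction energy in electronic energy between the separate, relaxed molecules of the two sides at ωB97M-V/def2-TZVP//B3LYP-D3(BJ)/def2-SVP in the gas phase for the trifluoromethoxy member, -37.7 kcal/mol, is lower than that for the (trimethylsilyl)methyl member, -24.9 kcal/mol.

One further comparison, at the level used for the geometries: the barrier in electronic energy above the reactant at its lowest located minimum at B3LYP-D3(BJ)/def2-SVP in the gas phase for the (trimethylsilyl)methyl member, 22.3 kcal/mol, is higher than that for the trifluoromethoxy member, 18.3 kcal/mol.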